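What does the barrier of this step come to in two kinds of calculation, and what do I allow for on a next step of its class?

Start from the drawing: `FC(F)[C:3]1=[CH:9][CH2:8][S:4][CH:7]=[CH:6]1>>FC(F)/[C:3]([CH:9]=[CH2:8])=[CH:6]/[CH:7]=[S:4]`. On the left, a difluoromethyl group sits on C3, which is joined through C9 to the methylene carbon C8. C8 bears two hydrogens and is bonded to S4, whose other neighbour is C7. The ring has six atoms, with double bonds between C3 and C9 and between C6 and C7.

As drawn, from left to right, this step is a six-electron ring opening of a 2H-thiopyran, in which the bond from sulfur to the saturated ring carbon breaks, to an open-chain thiocarbonyl compound with a cis middle double bond.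

S4-C8 breaks. C8-C9 rises to a double bond and C9-C3 drops to a single bond. C3-C6 rises to a double bond and C6-C7 drops to a single bond. S4-C7 rises to a double bond. In the product, C8 is the methylene end of a vinyl group on C3, and S4 is terminal, bonded to C7 alone.

On geometries from B3LYP-D3(BJ)/def2-SVP throughout: electronic energies in the gas phase, with barriers from the reactant at its lowest located minimum.

At B3LYP-D3(BJ)/def2-SVP this step's barrier is 25.8 kcal/mol, at B3LYP-D3(BJ)/def2-TZVP 25.9 kcal/mol: a move by +0.1 kcal/mol.

Computed alike, 290 steps of its class show a median move of +0.3 kcal/mol; the middle eight tenths reach from +0.1 kcal/mol to +0.7 kcal/mol: this step lies at the lower edge of that span.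

Little comes from the class's median move, +0.3 kcal/mol, so look to the allowance; take the barrier at B3LYP-D3(BJ)/def2-SVP of a next step computed alike and add the median of its class; the barrier at B3LYP-D3(BJ)/def2-TZVP should lie within 0.4 kcal/mol of that: eight of ten or more of the steps counted came within the allowance.

This step itself: 25.8 kcal/mol at B3LYP-D3(BJ)/def2-SVP against 25.9 kcal/mol at B3LYP-D3(BJ)/def2-TZVP, 0.1 kcal/mol apart; with the median added 26.1 kcal/mol, 0.2 kcal/mol apart: within the allowance; on this step the median added makes the miss larger, not smaller.

The 290 steps counted include this step. B3LYP-D3(BJ)/def2-TZVP puts this step's barrier too low: on the same geometries ωB97M-V/def2-TZVP gives 33.4 kcal/mol.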